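`CO[C:10]1=[CH:1]CCCC1=O.FC(F)(F)[C:2](=[O:6])[O:4][OH:9]>>CO[C@@:10]12C(=O)CCC[C@@H:1]1[O:9]2.FC(F)(F)[C:2]([OH:6])=[O:4]`

`C[C:10]1=[CH:1]CCCC1=O.FC(F)(F)[C:2](=[O:6])[O:4][OH:9]>>C[C@@:10]12C(=O)CCC[C@@H:1]1[O:9]2.FC(F)(F)[C:2]([OH:6])=[O:4]`

As drawn, from left to right, either reaction is an epoxidation of an alkene by a peracid (the Prilezhaev reaction).

The methoxy member and the methyl member share one oxidant, trifluoroperacetic acid, and one kind of alkene, the C10-C1 double bond of a six-membered ring that also holds a ketone. In the peracid, the carbonyl carbon C2 carries the carbonyl oxygen O6 and is joined through O4 to O9, which bears H9. In the ring, C1 carries a hydrogen and a methylene carbon, while C10 is bonded directly to the ketone carbon. The oxygen O9 is transferred to the alkene: C10-O9 and C1-O9 form, and O9-O4 breaks. The hydrogen H9 passes from O9 to O6: O9-H9 breaks and H9-O6 forms. Within the acid, C2-O6 drops to a single bond and O4-C2 rises to a double bond. In the ring, C10-C1 drops to a single bond. The one group that is changed stands on C10, an atom that gains a bond: the methoxy member has a methoxy group there, attached through its oxygen, and the methyl member has a methyl group. Each member gives an epoxide, a three-membered ring of C10, C1 and O9 fused to the six-membered ring, with the varied group and the ketone carbon still on C10. The second product is trifluoroacetic acid, in which O4 is the carbonyl oxygen and O6 holds the former H9.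

No lower barrier is named where the two lie within 1.0 kcal/mol; both levels use one set of geometries, optimised at B3LYP-D3(BJ)/def2-SVP; every barrier below is an electronic energy in the gas phase; the zero of both barriers is the separated molecules.

For the methoxy member the barrier at M06-2X/def2-TZVP is 18.1 kcal/mol, for the methyl member it is 22.2 kcal/mol; the methoxy member's is the lower by 4.1 kcal/mol.

The barriers at ωB97M-V/def2-TZVP are 14.5 kcal/mol for the methoxy member and 17.9 kcal/mol for the methyl member; between the two lies a gap of 3.4 kcal/mol, the methoxy member being the lower.

Set against M06-2X/def2-TZVP, ωB97M-V/def2-TZVP moves the methoxy member's barrier by -3.6 kcal/mol and the methyl member's by -4.3 kcal/mol: the gap (the methyl member's barrier less the methoxy member's) goes from +4.1 kcal/mol to +3.4 kcal/mol and so moves by 0.7 kcal/mol.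

For the 570 pairs counted in this class, which 412 reactions make up, 4.1 kcal/mol is the median size of a barrier's move and 0.2 kcal/mol that of a gap's; eight of ten gaps move by 0.5 kcal/mol or less; where the gap is called at M06-2X/def2-TZVP, in 443 pairs, the order holds at ωB97M-V/def2-TZVP in 422, turns in none and is too close to call in 21; this pair is one of those counted.

When a further pair of the class is taken up, the gap at ωB97M-V/def2-TZVP is estimated as the gap at M06-2X/def2-TZVP, plus or minus 0.5 kcal/mol in eight cases of ten; the barriers themselves move at least twice as far: 4.1 kcal/mol in the median against 0.2 kcal/mol; none of these numbers says how accurate either level is.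

This pair's gap moves by 0.7 kcal/mol, beyond the allowance of 0.5 kcal/mol; and the order stands: the lower barrier is the methoxy member's at M06-2X/def2-TZVP and at ωB97M-V/def2-TZVP.

How often such an estimate holds was counted on some computed cases of the class; for further cases it may hold less often.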